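What do the drawn structures say, ahead of any energy? The step is drawn as `COC(=O)[N:5]=[N+:6]=[N-:8].C[C:4]#[C:3]C1CCCC1>>COC(=O)[n:5]1[n:6][n:8][c:4](C)[c:3]1C1CCCC1`. The ester group, a methoxycarbonyl group, sits on N5, the azide nitrogen that meets C3. N6 stands in the middle of the azide, and N8 at its far end carries no group. On the alkyne, C3 bears a cyclopentyl ring and C4 bears a methyl group. The new bonds are N5-C3 and N8-C4. The product holds a five-membered ring. As drawn, from left to right, this step is a 1,3-dipolar cycloaddition of an azide to an alkyne.

What could one expect from these structures alone? The forecaster reasoned that the ester group should lower the frontier orbitals of the azide and make it a better acceptor toward the alkyne. It reasoned that this should reduce the barrier relative to an alkyl azide. It expected an internal alkyne to be slower than a terminal one, since both ends would have to rehybridize. The forecaster concluded that the barrier should land somewhat below that of an unactivated azide. The forecaster expected the reaction to release energy, since two pi bonds would become two sigma bonds in a stable ring. It reasoned that the ester on the ring nitrogen should reduce that gain by competing for the nitrogen lone pair.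

How high is the barrier, then? A number needs a convention: unless the sentence names something else, read every energy as electronic energy at ωB97M-V/def2-TZVP on geometries from B3LYP-D3(BJ)/def2-SVP in the gas phase and every barrier as measured from the separated molecules. The calculation gives a barrier of 19.9 kcal/mol above the separated molecules, in electronic energy at ωB97M-V/def2-TZVP//B3LYP-D3(BJ)/def2-SVP in the gas phase. The blind forecast of 22.0 kcal/mol for the barrier in electronic energy above the separated molecules at ωB97M-V/def2-TZVP//B3LYP-D3(BJ)/def2-SVP in the gas phase lies 2.1 kcal/mol over the calculated value.

Where else could the count start? The two partners form a complex at the reactant end of the path, and from there the climb is a barrier of 25.5 kcal/mol above the complex of the two partners, in electronic energy at ωB97M-V/def2-TZVP//B3LYP-D3(BJ)/def2-SVP in the gas phase. Counted from the complex of the two partners the barrier in electronic energy at B3LYP-D3(BJ)/def2-SVP in the gas phase is 8.7 kcal/mol higher than counted from the separated molecules. The depth of the complex is no sharp number here: in a double-zeta basis close partners borrow each other's basis functions, and that lowers both the complex and the transition state by a few kcal/mol against the separated molecules.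

Same geometries, other methods: what happens to the number? With the saddle point and the minima on both sides kept as optimised at B3LYP-D3(BJ)/def2-SVP, the barrier in electronic energy above the separated molecules in the gas phase comes to 12.6 kcal/mol at B3LYP-D3(BJ)/def2-SVP, 17.6 kcal/mol at B3LYP/6-31G(d), 19.4 kcal/mol at ωB97X-D/6-311+G(d,p), 17.8 kcal/mol at ωB97X-D/def2-SVP and 19.9 kcal/mol at ωB97M-V/def2-TZVP. Now each shift against the geometry's own level, one at a time. First, in electronic energy in the gas phase, the change from B3LYP-D3(BJ)/def2-SVP to B3LYP/6-31G(d)//B3LYP-D3(BJ)/def2-SVP raises the barrier, counted from the separated molecules, by 5.0 kcal/mol. Next, in electronic energy in the gas phase, the change from B3LYP-D3(BJ)/def2-SVP to ωB97X-D/def2-SVP//B3LYP-D3(BJ)/def2-SVP raises the barrier, counted from the separated molecules, by 5.2 kcal/mol. Then, in electronic energy in the gas phase, the change from B3LYP-D3(BJ)/def2-SVP to ωB97X-D/6-311+G(d,p)//B3LYP-D3(BJ)/def2-SVP raises the barrier, counted from the separated molecules, by 6.8 kcal/mol.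

What of a continuum around the molecules? Going from the gas phase to a conductor-like polarizable continuum model of toluene at B3LYP-D3(BJ)/def2-SVP, in electronic energy, raises the barrier, counted from the separated molecules, by 1.3 kcal/mol, while going from the gas phase to the SMD (solvation model based on density) continuum model of toluene at B3LYP-D3(BJ)/def2-SVP, in electronic energy, moves the barrier, counted from the separated molecules, by 0.6 kcal/mol: the two values count as about the same. For acetonitrile, going from the gas phase to a conductor-like polarizable continuum model of acetonitrile at B3LYP-D3(BJ)/def2-SVP, in electronic energy, raises the barrier, counted from the separated molecules, by 2.3 kcal/mol, while going from the gas phase to the SMD (solvation model based on density) continuum model of acetonitrile at B3LYP-D3(BJ)/def2-SVP, in electronic energy, raises the barrier, counted from the separated molecules, by 1.7 kcal/mol.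

Where does the step lead? The step has a reaction energy that comes to -64.9 kcal/mol between the separate, relaxed molecules of the two sides, in electronic energy at ωB97M-V/def2-TZVP//B3LYP-D3(BJ)/def2-SVP in the gas phase. The blind forecast of -52.0 kcal/mol for the reaction energy in electronic energy between the separate, relaxed molecules of the two sides at ωB97M-V/def2-TZVP//B3LYP-D3(BJ)/def2-SVP in the gas phase lies 12.9 kcal/mol over the calculated value. The path has a reaction energy that comes to -59.3 kcal/mol between the minima at the two ends of the path, in electronic energy at ωB97M-V/def2-TZVP//B3LYP-D3(BJ)/def2-SVP in the gas phase. The geometry's own method gives a reaction energy that comes to -57.2 kcal/mol between the minima at the two ends of the path, in electronic energy at B3LYP-D3(BJ)/def2-SVP in the gas phase.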